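Student: What becomes of the hydrogen on sulfur in this adduct, and how high is the climb to move it?

Tutor: Good question, and we can begin with the drawing alone. Here is the step: `C[Si-:2](C)[S@H+:9]CCc1ccc(Cl)cc1>>C[SiH:2](C)[S:9]CCc1ccc(Cl)cc1`. On the left, Si2 carries two methyl groups and a formal negative charge, and it has no hydrogen on it. Its neighbour S9 carries a formal positive charge, the hydrogen H9 and an ethyl chain, and that chain ends in a benzene ring with a chlorine on it. On the right, the former H9 stands on Si2, S9 keeps the chain, and both formal charges are gone. Si2 and S9 are joined on both sides of the arrow.

The step drawn here, read from left to right, is a shift of a hydrogen from sulfur to silicon in the Lewis adduct of a silylene with a single thiol molecule, the second half of the insertion into the S-H bond, computed in the gas phase.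

So two bonds are at stake, and you can name them from the drawing: Si2-H9 forms and S9-H9 breaks. The methyl groups, the chain and the ring are drawn alike on both sides. What remains open belongs to the calculation, and we will take it one question at a time, each one at the place on the path where it comes up.

We need two conventions for the walk. What follows is electronic energy at B3LYP-D3(BJ)/def2-SVP in the gas phase, with each barrier counted from the minimum at the reactant end of the path, wherever nothing else is named. Likewise, by bond order is meant the Wiberg bond order in the IAO basis.

Your question concerned the hydrogen, so H9 is the atom to watch. Keep your eye on Si2-H9 and S9-H9: once 4% of the stretch of the path in which the bonds change lies behind, the electronic energy at B3LYP-D3(BJ)/def2-SVP in the gas phase has come to 3.6 kcal/mol above the minimum at the reactant end of the path; Si2-H9 measures 2.41 Å (bond order 0.05), S9-H9 measures 1.37 Å (0.90).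

Now we walk on toward the top of the path. Where does the transition state lie? The transition state is reached at 69% of the stretch of the path in which the bonds change. What do Si2-H9 and S9-H9 measure at that point? Once 69% of the stretch of the path in which the bonds change lies behind, the electronic energy at B3LYP-D3(BJ)/def2-SVP in the gas phase has come to 6.8 kcal/mol above the minimum at the reactant end of the path; Si2-H9 measures 1.67 Å (bond order 0.54), S9-H9 measures 1.66 Å (0.41).

That brings us to the other half of your question, the climb. How high is it? The calculation gives a barrier of 6.8 kcal/mol in electronic energy above the minimum at the reactant end of the path at B3LYP-D3(BJ)/def2-SVP in the gas phase. Beside it stands a barrier of 11.5 kcal/mol in electronic energy above the minimum at the reactant end of the path at ωB97M-V/def2-TZVP//B3LYP-D3(BJ)/def2-SVP in the gas phase.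

How far have the two bonds changed at the transition state? The two forming and breaking bonds have made 60% of their change in bond order at the transition state, on average: by that measure (under 40% early, over 60% late) it is central; where it lies on the way, in per cent of the stretch, is another measure. The path runs in one stage.

On the far side of the saddle point, return to Si2-H9 and S9-H9: once 92% of the stretch of the path in which the bonds change lies behind, the electronic energy at B3LYP-D3(BJ)/def2-SVP in the gas phase has come to 2.6 kcal/mol above the minimum at the reactant end of the path; Si2-H9 measures 1.52 Å (bond order 0.80), S9-H9 measures 1.99 Å (0.14).

From the point at 92% of that stretch the energy has 59.1 kcal/mol yet to fall to the minimum at the product end of the path. The step closes with a reaction energy that comes to -56.5 kcal/mol in electronic energy between the minima at the two ends of the path at B3LYP-D3(BJ)/def2-SVP in the gas phase.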